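Take a look at the reaction on the board: `[CH2:7]=[N+:4]=[N-:8].CC(C)[C:5](C)=[CH2:6]>>CC(C)[C@:5]1(C)[CH2:7][N:4]=[N:8][CH2:6]1`. The step drawn here, read from left to right, is a 1,3-dipolar cycloaddition of a diazo compound to an alkene.

Which bonds have to be made, and which broken? Two bonds form: C7-C5 and N8-C6. As for the old bonds, C7-N4 drops to a single bond, and C5-C6 drops to a single bond. You will see that no pair of atoms comes apart, so nothing in this drawing breaks outright.

What are you looking at on the left? Start with diazomethane. C7 is a methylene carbon with two hydrogens, and it is double-bonded to N4. N4 carries a formal plus charge and is double-bonded in turn to N8. N8 carries a formal minus charge and stands at the end of the chain, with no substituent. So you have a row of three atoms, C7, N4 and N8, and the two ends of that row, C7 and N8, are the atoms that take up new bonds.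

And the other partner? It is an alkene of six carbons. C6 is its methylene end, with two hydrogens. C5 has no hydrogen and bears a methyl group and an isopropyl group. Which end meets which? As drawn, C7 joins C5, the carbon with the two substituents, and N8 joins C6.

What is new on the right? A five-membered ring runs through C5, C7, N4, N8 and C6, with a double bond between the two neutral nitrogens. C5 now has four carbon neighbours: the methyl carbon, the isopropyl carbon, C7 and C6. C7 and C6 each keep their two hydrogens.

Both barriers count from the separated molecules, at B3LYP-D3(BJ)/def2-SVP in the gas phase, with geometries and harmonic frequencies of that level; in this class two molecules meet at the saddle point. Added here is the change in zero-point energy, the energy that a molecule's vibrations keep even at absolute zero. In electronic energy 15.9 kcal/mol, with zero-point energy 17.9 kcal/mol: this reaction's correction comes to +2.0 kcal/mol. Over 641 counted reactions of the class: a median of +1.6 kcal/mol, +1.2 kcal/mol to +2.0 kcal/mol for four in five. What to try on a further reaction of the class: add 1.6 kcal/mol, allow a margin of 0.4 kcal/mol; at least four cases in five stayed inside that. For this reaction the sum is 17.5 kcal/mol, the computed barrier 17.9 kcal/mol: a gap of 0.4 kcal/mol, inside the margin.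

How often such an estimate holds was counted on some computed cases of the class; for further cases it may hold less often.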